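`C[c:1]1[n:6][n:5](-c2cccc(F)c2)[c:7](=O)[o:2]1>>C[C:1]#[N+:6][N-:5]c1cccc(F)c1.O=[C:7]=[O:2]`

`C[Si](C)(C)C[n:5]1[n:6][c:1](C)[o:2][c:7]1=O>>C[Si](C)(C)C[N-:5][N+:6]#[C:1]C.O=[C:7]=[O:2]`

Read from left to right, both reactions drawn here are of one class: each is a loss of carbon dioxide from a 1,3,4-oxadiazol-2(3H)-one to a nitrile imine.

The single change between the two structures is the group on N5: a 3-fluorophenyl group in the 3-fluorophenyl member, a (trimethylsilyl)methyl group in the (trimethylsilyl)methyl member. Each reactant is a neutral five-membered ring of two carbons, two nitrogens and one oxygen. Around the ring the atoms run C1, N6, N5, C7, O2; a methyl group stands on C1 and a carbonyl oxygen on C7. In both members C1-O2 and N5-C7 break, and no new bond forms between atoms that were apart. C7-O2 rises to a double bond, and C1-N6 rises to a triple bond. The varied group is bonded directly to N5, an atom of the breaking N5-C7 bond. In the 3-fluorophenyl member, a ring carbon is attached to N5 and the fluorine sits meta to that carbon; in the (trimethylsilyl)methyl member, a methylene carbon is attached to N5 and carries the silicon, which bears three methyl groups. C7 departs with its two oxygens as carbon dioxide. The other product is an open chain in which C1, with its methyl group, is joined to N6 and N6 to N5, with a formal positive charge on N6 and a formal negative charge on N5.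

No structure is optimised anew for the other kind of energy: geometries and harmonic frequencies are those of B3LYP-D3(BJ)/def2-SVP; a gap is called only where it is larger than 1.0 kcal/mol; the zero of both barriers is the reactant at its lowest located minimum; the barriers are given at B3LYP-D3(BJ)/def2-SVP, in the gas phase, all of them; a free energy here means 298.15 K and an ideal gas at 1 atm for every molecule.

The 3-fluorophenyl member's barrier stands at 53.9 kcal/mol and the (trimethylsilyl)methyl member's at 55.0 kcal/mol in electronic energy; the 3-fluorophenyl member's is the lower by 1.1 kcal/mol.

In free energy one finds a barrier of 48.3 kcal/mol for the 3-fluorophenyl member and of 50.6 kcal/mol for the (trimethylsilyl)methyl member; the gap is 2.3 kcal/mol, and the lower barrier is the 3-fluorophenyl member's.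

The change from electronic energy to free energy moves the 3-fluorophenyl member's barrier by -5.6 kcal/mol and the (trimethylsilyl)methyl member's by -4.4 kcal/mol; the gap between the two, counted as the (trimethylsilyl)methyl member's barrier less the 3-fluorophenyl member's, changes from +1.1 kcal/mol to +2.3 kcal/mol, by 1.2 kcal/mol.

Taking the counted pairs of the class together, 86 pairs of 41 reactions, 5.6 kcal/mol is the median size of a barrier's move and 0.5 kcal/mol that of a gap's; eight of ten gaps move by 1.2 kcal/mol or less; among the 29 pairs with a called gap in electronic energy the order is the same in free energy for 28, the other way round for none and too close to call for 1; this pair is among those counted.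

Turning to a further pair of the class, carry the gap over from electronic energy to free energy unchanged and allow 1.2 kcal/mol, which covers eight cases of ten; a single barrier is another matter: its median move, 5.6 kcal/mol, is at least twice the gap's, 0.5 kcal/mol; these numbers leave aside how near the harmonic treatment comes to the truth.

For this pair the gap's move is 1.2 kcal/mol: within the 1.2 kcal/mol that covers eight cases of ten; and the order stands: the lower barrier is the 3-fluorophenyl member's in electronic energy and in free energy.

How often such an estimate holds was counted on some computed cases of the class; for further cases it may hold less often.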